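Take a look at this reaction, class: `F[C:1]1=[CH:7]CCC[C@H:5]1[N:6]=[N+:4]=[N-:8]>>F[C:1]1=[CH:5]CCC[C@@H:7]1[N:8]=[N+:4]=[N-:6]`. Which bonds have to be made and broken? N8-C7 has to form and N6-C5 has to break. Read the left side with me. The ring holds six carbons. C5 carries the azide through N6, and C1 carries the fluorine and a double bond to C7. Now read the right side. The azide stands on C7 through N8, which was the end nitrogen on the left, and N4 stays in the middle of the chain. C1-C7 drops to a single bond and C5-C1 rises to a double bond.

The step drawn here, read from left to right, is a [3,3]-sigmatropic shift of an allylic azide (Winstein rearrangement). The two sides of this step are mirror images of one molecule, which a drawing without stereo marks does not show: the step is degenerate.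

The saddle point and the minima on both sides were optimised at B3LYP-D3(BJ)/def2-SVP in the gas phase, and every other level here is a single point on those geometries. What is open for you? How high is the barrier at that level, and how far does the number differ when you keep those structures and change the level? One convention comes before any number: unless something else is named, an energy here is an electronic energy at B3LYP-D3(BJ)/def2-SVP in the gas phase, and a barrier is counted from the reactant at its lowest located minimum.

We take the shifts first, one functional after another, and inside each functional one basis set after another. What does the same name stripped of its dispersion term do? In electronic energy in the gas phase, the change from B3LYP-D3(BJ)/def2-SVP to B3LYP/def2-SVP//B3LYP-D3(BJ)/def2-SVP raises the barrier, counted from the reactant at its lowest located minimum, by 3.2 kcal/mol. And with the other basis set? In electronic energy in the gas phase, the change from B3LYP-D3(BJ)/def2-SVP to B3LYP-D3(BJ)/6-31G(d)//B3LYP-D3(BJ)/def2-SVP lowers the barrier, counted from the reactant at its lowest located minimum, by 2.9 kcal/mol. Now both parts of the name differ. In electronic energy in the gas phase, the change from B3LYP-D3(BJ)/def2-SVP to B3LYP/6-31G(d)//B3LYP-D3(BJ)/def2-SVP moves the barrier, counted from the reactant at its lowest located minimum, by 0.2 kcal/mol, which counts as about the same. What about the last two levels, with a new functional in the name? In electronic energy in the gas phase, the change from B3LYP-D3(BJ)/def2-SVP to M06-2X/6-31G(d)//B3LYP-D3(BJ)/def2-SVP raises the barrier, counted from the reactant at its lowest located minimum, by 3.1 kcal/mol. One more basis set remains. In electronic energy in the gas phase, the change from B3LYP-D3(BJ)/def2-SVP to M06-2X/6-311+G(d,p)//B3LYP-D3(BJ)/def2-SVP raises the barrier, counted from the reactant at its lowest located minimum, by 2.9 kcal/mol.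

Now the barriers themselves, in the same order, with the geometry's own level at the head. The computed series opens with a barrier of 25.7 kcal/mol in electronic energy above the reactant at its lowest located minimum at B3LYP-D3(BJ)/def2-SVP in the gas phase. Next comes a barrier of 28.9 kcal/mol in electronic energy above the reactant at its lowest located minimum at B3LYP/def2-SVP//B3LYP-D3(BJ)/def2-SVP in the gas phase. Then you have a barrier of 22.8 kcal/mol in electronic energy above the reactant at its lowest located minimum at B3LYP-D3(BJ)/6-31G(d)//B3LYP-D3(BJ)/def2-SVP in the gas phase. After that stands a barrier of 25.9 kcal/mol in electronic energy above the reactant at its lowest located minimum at B3LYP/6-31G(d)//B3LYP-D3(BJ)/def2-SVP in the gas phase. The new functional brings a barrier of 28.8 kcal/mol in electronic energy above the reactant at its lowest located minimum at M06-2X/6-31G(d)//B3LYP-D3(BJ)/def2-SVP in the gas phase. The series closes with a barrier of 28.6 kcal/mol in electronic energy above the reactant at its lowest located minimum at M06-2X/6-311+G(d,p)//B3LYP-D3(BJ)/def2-SVP in the gas phase.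

And what separates the two sides in energy? The calculation has a 0.0 kcal/mol reaction energy in electronic energy between the separate, relaxed molecules of the two sides at B3LYP-D3(BJ)/def2-SVP in the gas phase. The last level in our order has a 0.0 kcal/mol reaction energy in electronic energy between the separate, relaxed molecules of the two sides at M06-2X/6-311+G(d,p)//B3LYP-D3(BJ)/def2-SVP in the gas phase.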